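Notes to self on the ring contraction `C[O:5][C:8]1(C)C[CH2:9][C:1]1(C)O>>C[O:5][C:1](C)(O)[C:8]1(C)C[CH2:9]1`. Start with what is drawn. The reactant `C[O:5][C:8]1(C)C[CH2:9][C:1]1(C)O` is a four-membered carbon ring. C8 carries a methyl group and the methoxy oxygen O5. Its ring neighbour C1 carries a methyl group and a hydroxyl group. C9 is the ring methylene attached to C1. The product `C[O:5][C:1](C)(O)[C:8]1(C)C[CH2:9]1` has a three-membered carbon ring containing C8 and C9, while C1 now sits outside the ring and bears the methoxy group, the hydroxyl group and its methyl group.

The bookkeeping is four bonds. C1-C9 breaks and C8-C9 forms, so the methylene moves from one carbon to its neighbour. C8-O5 breaks and C1-O5 forms, so the methoxy group moves the opposite way. The reacting atoms C1, C8, C9 and O5 make a ring of four at the transition state. There is no acid, no base and no second molecule.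

What would one expect without numbers? The forecaster reasoned that two groups swapping places across one carbon-carbon bond would be costly, since two strong sigma bonds should be partly broken at once. It thought that the hydroxyl group and the methyl groups would steady any positive charge developing on C1 or C8, and that this should take something off the cost. The forecaster argued that the ring bond C1-C9 should be the weaker of the two breaking bonds and that the hydroxyl on C1 would ease its stretching. The carbon migration was therefore expected to run first, with the methoxy shift expected to finish after the top. The forecaster judged the reaction close to thermoneutral, so the top should sit about midway. It pictured one continuous passage with no resting place.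

Conventions before any value: barriers are counted from the minimum at the reactant end of the path; unless something else is named they are given in electronic energy, in the gas phase, at B3LYP-D3(BJ)/def2-SVP. Also, by bond order is meant the Wiberg bond order in the IAO basis, by charge the IAO charge.

Now along the path, from the reactant end. At the start of the bond-changing stretch the thing to check is where the four reacting distances stand and what has already been paid in energy: at 1% of the stretch of the path in which the bonds change the electronic energy at B3LYP-D3(BJ)/def2-SVP in the gas phase is 32.7 kcal/mol above the minimum at the reactant end of the path, with C8-C9 at 2.22 Å (bond order 0.02), C1-O5 at 2.45 Å (0.03), C1-C9 at 1.92 Å (0.82), C8-O5 at 1.44 Å (0.93).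

How high is the top? At the geometry's own level the calculation gives a barrier in electronic energy above the minimum at the reactant end of the path at B3LYP-D3(BJ)/def2-SVP in the gas phase that comes to 80.1 kcal/mol. The single point on the same geometry comes out as a barrier in electronic energy above the minimum at the reactant end of the path at ωB97M-V/def2-TZVP//B3LYP-D3(BJ)/def2-SVP in the gas phase that comes to 86.7 kcal/mol. On the height, the blind forecast of 50.0 kcal/mol for the barrier in electronic energy above the minimum at the reactant end of the path at B3LYP-D3(BJ)/def2-SVP in the gas phase lies 30.1 kcal/mol under the calculated value.

Where is that top along the stretch? The transition state lies at 47% of the stretch of the path in which the bonds change. Regarding its position, the blind forecast that the transition state would be central holds: judged by how far the bond changes have come, the transition state is central.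

Do the methylene and the methoxy group travel at the same pace? Two markers help here: C1-C9 reaches half of its change at 34% of the stretch of the path in which the bonds change, and C1-O5 reaches half of its change at 72% of that stretch. The sequence: the blind forecast that C1-C9 would change before C1-O5 along the path holds: along the path C1-C9 changes before C1-O5. For the oxygen's own two bonds, along the path C1-O5 lags behind C8-O5.

Is there any pause on the way? The blind forecast that the path would run in one stage holds: the path has a single stage.

Past the top, the place to look is the carbon-oxygen contact at C1 against the new ring bond at C8: at 75% of the stretch of the path in which the bonds change the electronic energy at B3LYP-D3(BJ)/def2-SVP in the gas phase is 52.6 kcal/mol above the minimum at the reactant end of the path, with C8-C9 at 1.58 Å (bond order 0.88), C1-O5 at 2.11 Å (0.50), C1-C9 at 2.49 Å (0.02), C8-O5 at 2.36 Å (0.02).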